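`Clc1ccc(/[CH:7]=[S+:2]/[O-:6])cc1.C1CC1[C:1]#[CH:5]>>Clc1ccc([C@@H:7]2[S:2][O:6][CH:5]=[C:1]2C2CC2)cc1`

`CC(C)/[CH:7]=[S+:2]/[O-:6].C1CC1[C:1]#[CH:5]>>CC(C)[C@H:7]1[S:2][O:6][CH:5]=[C:1]1C1CC1`

The pair shown is made of two reactions of a single class: from left to right as drawn, a 1,3-dipolar cycloaddition of a sulfine (a thiocarbonyl oxide) to an alkyne each time.

One group separates the two structures: the substituent on C7, a 4-chlorophenyl ring in the 4-chlorophenyl member and an isopropyl group in the isopropyl member. On the left-hand side of each reaction stand two molecules. One is the sulfine, with a C7-S2 double bond and O6 on S2; S2 carries a positive formal charge and O6 a negative one. The other is the alkyne, the same molecule in both members, with a C1-C5 triple bond; C5 is the terminal carbon bearing hydrogen, and C1 carries a cyclopropyl ring. On the right-hand side of each stands one molecule, a five-membered ring running C7, S2, O6, C5, C1 and back to C7. Its new bonds are C7-C1 and O6-C5. C7-S2 drops to a single bond, C1-C5 is a double bond on this side, and the formal charges on S2 and O6 are gone. The changed group is attached directly to C7 on both sides, and C7 is an atom whose bonds change: on the left it is the doubly bonded carbon of the sulfine, on the right a ring carbon. In the 4-chlorophenyl member the chlorine stands on the ring position opposite the link to C7. In the isopropyl member the group's central carbon, which bears two methyl groups, is the atom on C7.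

The structures of reactants and products were optimised once, in the gas phase, and both media use them; lower means more negative or less positive, and a lower member is named only where the two differ by more than 1.0 kcal/mol; a reaction energy is, for both members, the difference between the separate, relaxed molecules of the two sides, left-hand side subtracted from right-hand side; what is compared throughout is the electronic reaction energy at B3LYP-D3(BJ)/def2-SVP.

Taken in the gas phase, the reaction energy is -61.1 kcal/mol in the 4-chlorophenyl member's case and -64.6 kcal/mol in the isopropyl member's; the isopropyl member's reaction energy is the lower of the two, by 3.5 kcal/mol.

In a conductor-like polarizable continuum model of acetonitrile the reaction energy of the 4-chlorophenyl member is -56.3 kcal/mol and that of the isopropyl member -59.3 kcal/mol: a difference of 3.0 kcal/mol, and the isopropyl member lies lower.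

Subtracting the 4-chlorophenyl member's reaction energy from the isopropyl member's gives the energy of a formal exchange: the isopropyl member's reaction forwards, the 4-chlorophenyl member's backwards.

As the medium changes, the 4-chlorophenyl member's reaction energy shifts by +4.8 kcal/mol, the isopropyl member's by +5.3 kcal/mol: the difference goes from -3.5 kcal/mol to -3.0 kcal/mol, a change of 0.5 kcal/mol.

From 461 reactions of this class 566 pairs were formed and counted: the median sizes are 4.7 kcal/mol for the shift of a reaction energy and 0.5 kcal/mol for the change of a difference; in eight pairs out of ten the change stays at 1.0 kcal/mol or less; ranking is possible in the gas phase for 435 pairs: in the conductor-like model of acetonitrile the ranking comes out the same in 411, opposite in 1, too close to call in 23; this pair is part of that count.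

For a pair of the class that was not counted, take the difference in the conductor-like model of acetonitrile to be its value in the gas phase: within 1.0 kcal/mol of that value eight times out of ten; in 411 of the 435 ranked pairs the lower member stays the same; single reaction energies are shifted at least twice as much, 4.7 kcal/mol against 0.5 kcal/mol in the median; the counts compare one setting with the other and give no verdict on the continuum model.

This pair's own difference changes by 0.5 kcal/mol between the two settings, within the rule's 1.0 kcal/mol; in the gas phase as in the conductor-like model of acetonitrile, the lower reaction energy belongs to the isopropyl member.

How often such an estimate holds was counted on some computed cases of the class; for further cases it may hold less often.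

Oxidised sulfur needs a larger basis than def2-SVP. On the same geometries the more reliable ωB97M-V/def2-TZVP gives gas-phase reaction energies of -51.6 kcal/mol for the 4-chlorophenyl member and -51.8 kcal/mol for the isopropyl member. By those values the two reaction energies are too close to rank. In acetonitrile, by the same solvent shifts as above, they become -46.8 kcal/mol for the 4-chlorophenyl member and -46.5 kcal/mol for the isopropyl member, so there the two reaction energies are too close to rank.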